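`c1ccc(C[C:5]#[C:8][CH2:7][S:1][CH:3]=[CH2:9])cc1`

A: Start with what the drawing carries. S1 holds two arms: a vinyl group, C3 and C9, and a methylene, C7, that leads to the alkyne C8 and C5. A benzyl group stands on C5.

B: Write the step out.

A: It runs `c1ccc(C[C:5]#[C:8][CH2:7][S:1][CH:3]=[CH2:9])cc1>>c1ccc(C[C:5]([CH2:9][CH:3]=[S:1])=[C:8]=[CH2:7])cc1`. The step drawn here, read from left to right, is a propargyl Claisen-type [3,3]-sigmatropic rearrangement to an allene.

B: Which bonds change?

A: C9-C5 forms and S1-C7 breaks. C3-S1 rises to a double bond and C9-C3 drops to a single bond. C8 ends as the central carbon of the allene. The reacting atoms form a ring of six atoms in the transition state.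

B: From the structures alone, what would one expect for the climb?

A: The forecaster reasoned that sulfur is large and that its long and weak bond to C7 would be cheap to loosen. The forecaster expected the tether to keep C9 and C5 near each other. Against this, the alkyne arm would have to bend to let C5 reach C9, and turning a triple bond into an allene should cost more than the all-alkene shift.

B: And the energy of the whole step?

A: The forecaster judged the new carbon-carbon single bond to be stronger than the broken carbon-sulfur bond. The thioaldehyde pi bond would be weak beside the carbon-carbon double bond it replaces, and the allene should lie slightly above an alkyne. The forecaster concluded that these effects would largely cancel.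

B: Then let us have the climb itself. What convention do we use?

A: Here the level is ωB97M-V/def2-TZVP//B3LYP-D3(BJ)/def2-SVP in the gas phase, energies are told in electronic energy and a barrier is measured from the reactant at its lowest located minimum, save where something else is named. For this saddle point the calculation arrives at a barrier that comes to 27.2 kcal/mol above the reactant at its lowest located minimum, in electronic energy at ωB97M-V/def2-TZVP//B3LYP-D3(BJ)/def2-SVP in the gas phase. The blind forecast of 29.0 kcal/mol for the barrier in electronic energy above the reactant at its lowest located minimum at ωB97M-V/def2-TZVP//B3LYP-D3(BJ)/def2-SVP in the gas phase was 1.8 kcal/mol too high, which counts as a hit.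

B: What do other levels give on the same geometries?

A: The barrier in electronic energy above the reactant at its lowest located minimum in the gas phase, always with the saddle point and the minima on both sides as optimised at B3LYP-D3(BJ)/def2-SVP, comes to 21.1 kcal/mol at B3LYP-D3(BJ)/def2-SVP, 21.5 kcal/mol at B3LYP/6-31G(d), 26.3 kcal/mol at M06-2X/def2-TZVP, 22.1 kcal/mol at PBE0-D3(BJ)/def2-SVP and 27.2 kcal/mol at ωB97M-V/def2-TZVP.

B: Measured against the level that supplied the geometries?

A: There are three shifts to go through. To begin, going from B3LYP-D3(BJ)/def2-SVP to B3LYP/6-31G(d)//B3LYP-D3(BJ)/def2-SVP, in electronic energy in the gas phase, moves the barrier, counted from the reactant at its lowest located minimum, by 0.4 kcal/mol: the two values count as about the same. Then, going from B3LYP-D3(BJ)/def2-SVP to PBE0-D3(BJ)/def2-SVP//B3LYP-D3(BJ)/def2-SVP, in electronic energy in the gas phase, moves the barrier, counted from the reactant at its lowest located minimum, by 1.0 kcal/mol: the two values count as about the same. Finally, going from B3LYP-D3(BJ)/def2-SVP to M06-2X/def2-TZVP//B3LYP-D3(BJ)/def2-SVP, in electronic energy in the gas phase, raises the barrier, counted from the reactant at its lowest located minimum, by 5.2 kcal/mol.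

B: And with surroundings around the molecule?

A: The calculation has four cases. For the polar medium, the barrier, counted from the reactant at its lowest located minimum, moves by 0.1 kcal/mol on the way from the gas phase into a conductor-like polarizable continuum model of acetonitrile, at B3LYP-D3(BJ)/def2-SVP, in electronic energy: the two values count as about the same. With the second model, the barrier, counted from the reactant at its lowest located minimum, moves by 0.0 kcal/mol on the way from the gas phase into the SMD (solvation model based on density) continuum model of acetonitrile, at B3LYP-D3(BJ)/def2-SVP, in electronic energy: the two values count as about the same. Turning to the other medium, the barrier, counted from the reactant at its lowest located minimum, moves by 0.0 kcal/mol on the way from the gas phase into a conductor-like polarizable continuum model of toluene, at B3LYP-D3(BJ)/def2-SVP, in electronic energy: the two values count as about the same. Lastly, the barrier, counted from the reactant at its lowest located minimum, moves by 0.0 kcal/mol on the way from the gas phase into the SMD (solvation model based on density) continuum model of toluene, at B3LYP-D3(BJ)/def2-SVP, in electronic energy: the two values count as about the same.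

B: Where does the step lead?

A: The path ends with a -4.1 kcal/mol reaction energy between the minima at the two ends of the path, in electronic energy at ωB97M-V/def2-TZVP//B3LYP-D3(BJ)/def2-SVP in the gas phase. Another level gives a -7.4 kcal/mol reaction energy between the minima at the two ends of the path, in electronic energy at B3LYP-D3(BJ)/def2-SVP in the gas phase. The calculation also holds a -5.2 kcal/mol reaction energy between the reactant and the product, each at its lowest located minimum, in electronic energy at ωB97M-V/def2-TZVP//B3LYP-D3(BJ)/def2-SVP in the gas phase. The blind forecast of -3.0 kcal/mol for the reaction energy in electronic energy between the reactant and the product, each at its lowest located minimum at ωB97M-V/def2-TZVP//B3LYP-D3(BJ)/def2-SVP in the gas phase was 2.2 kcal/mol too high.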